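The reaction `O=c1o[cH:2][cH:6][cH:9][cH:5]1.C/[CH:4]=[CH:3]/C(F)(F)F>>C[C@@H:4]1[C@@H:2]2OC(=O)[C@@H:5]([CH:9]=[CH:6]2)[C@H:3]1C(F)(F)F` has two bonds to make, C5-C3 and C2-C4. The step drawn here, read from left to right, is a Diels-Alder reaction of a 2-pyrone with an alkene. The pyrone `O=c1o[cH:2][cH:6][cH:9][cH:5]1` is a six-membered ring of one oxygen and five carbons, with a carbonyl group on the carbon next to that ring oxygen. C2 is bonded to the ring oxygen, C5 to the carbonyl carbon, and C6 and C9 lie between them; each of these four carbons bears one hydrogen. The alkene `C/[CH:4]=[CH:3]/C(F)(F)F` is drawn trans, with a methyl group on C4 and a trifluoromethyl group on C3, and one hydrogen on each. In the pyrone, C6-C2 and C5-C9 each drop to a single bond, and C9-C6 rises to a double bond. In the alkene, C3-C4 drops to a single bond. The new ring in `C[C@@H:4]1[C@@H:2]2OC(=O)[C@@H:5]([CH:9]=[CH:6]2)[C@H:3]1C(F)(F)F` is the six-membered all-carbon ring through C2, C4, C3, C5, C9 and C6, and the ring oxygen and carbonyl carbon now form a two-atom bridge between C2 and C5. Both barriers are electronic energies in the gas phase, counted from the separated molecules, on geometries from B3LYP-D3(BJ)/def2-SVP. At B3LYP-D3(BJ)/def2-SVP this step's barrier is 16.7 kcal/mol, at ωB97M-V/def2-TZVP 21.7 kcal/mol: a move by +5.0 kcal/mol. Eight of ten of the 180 steps of its class computed alike show a move between +3.9 kcal/mol and +6.2 kcal/mol, with a median of +4.7 kcal/mol: this step lies inside that span. For a next step of this class computed alike, add the class's median to its barrier at B3LYP-D3(BJ)/def2-SVP and allow 1.5 kcal/mol either way for the barrier at ωB97M-V/def2-TZVP: it held in eight of ten or more of these steps. Taken as it is, this step's barrier at B3LYP-D3(BJ)/def2-SVP misses the one at ωB97M-V/def2-TZVP by 5.0 kcal/mol; the sum with the median, 21.4 kcal/mol, is 0.3 kcal/mol off, within the allowance. This step does not belong to the 180 steps counted.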